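I read the drawing: `COC[C@@H:1]1[C:7](=O)[C:5](OC)=[C:3]1OC>>COC/[CH:1]=[C:3](\OC)[C:5](OC)=[C:7]=O`. On the left stands a four-membered ring. C1 carries a hydrogen and a methoxymethyl group. C7, bonded to C1, is a carbonyl carbon. C5 bears a methoxy group and C3 bears another, and those two carbons share the ring's double bond. On the right the ring is open. C7-C1 breaks. C7-C5 rises to a double bond. C3-C1 rises to a double bond. C5-C3 drops to a single bond. The step drawn here, read from left to right, is an electrocyclic ring opening of a cyclobutenone to a vinylketene.

Now I want energies. The saddle point and the minima on both sides were optimised at B3LYP-D3(BJ)/def2-SVP, and every other level I use is a single point on those structures. How high is the barrier at that starting level? How far does the number differ from level to level? What does the reaction energy come to at each?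

Unless something else is named, an energy here is an electronic energy at B3LYP-D3(BJ)/def2-SVP in the gas phase, and a barrier is counted from the reactant at its lowest located minimum. I begin there. The calculation finds a 27.8 kcal/mol barrier in electronic energy above the reactant at its lowest located minimum at B3LYP-D3(BJ)/def2-SVP in the gas phase. For the two sides it has a reaction energy in electronic energy between the separate, relaxed molecules of the two sides at B3LYP-D3(BJ)/def2-SVP in the gas phase that comes to 15.3 kcal/mol. I commit to those two numbers as my reference.

What does another basis set make of the same saddle point? This single point gives a 25.9 kcal/mol barrier in electronic energy above the reactant at its lowest located minimum at B3LYP-D3(BJ)/def2-TZVP//B3LYP-D3(BJ)/def2-SVP in the gas phase. For the two sides, the computed value is a reaction energy in electronic energy between the separate, relaxed molecules of the two sides at B3LYP-D3(BJ)/def2-TZVP//B3LYP-D3(BJ)/def2-SVP in the gas phase that comes to 13.3 kcal/mol. Set against B3LYP-D3(BJ)/def2-SVP, B3LYP-D3(BJ)/def2-TZVP//B3LYP-D3(BJ)/def2-SVP lowers the barrier, counted from the reactant at its lowest located minimum, by 2.0 kcal/mol, both in electronic energy in the gas phase.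

I take up a second functional now, with two basis sets in turn. The calculation puts the step at a 31.5 kcal/mol barrier in electronic energy above the reactant at its lowest located minimum at M06-2X/6-31G(d)//B3LYP-D3(BJ)/def2-SVP in the gas phase. Across the two sides I note a reaction energy in electronic energy between the separate, relaxed molecules of the two sides at M06-2X/6-31G(d)//B3LYP-D3(BJ)/def2-SVP in the gas phase that comes to 16.6 kcal/mol. Set against B3LYP-D3(BJ)/def2-SVP, M06-2X/6-31G(d)//B3LYP-D3(BJ)/def2-SVP raises the barrier, counted from the reactant at its lowest located minimum, by 3.7 kcal/mol, both in electronic energy in the gas phase.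

Its other basis set comes next. I write down a 30.8 kcal/mol barrier in electronic energy above the reactant at its lowest located minimum at M06-2X/def2-TZVP//B3LYP-D3(BJ)/def2-SVP in the gas phase. Beside it goes a reaction energy in electronic energy between the separate, relaxed molecules of the two sides at M06-2X/def2-TZVP//B3LYP-D3(BJ)/def2-SVP in the gas phase that comes to 15.5 kcal/mol. Set against B3LYP-D3(BJ)/def2-SVP, M06-2X/def2-TZVP//B3LYP-D3(BJ)/def2-SVP raises the barrier, counted from the reactant at its lowest located minimum, by 3.0 kcal/mol, both in electronic energy in the gas phase.

One functional remains, again with two basis sets. Its single point on the saddle point gives a 34.2 kcal/mol barrier in electronic energy above the reactant at its lowest located minimum at ωB97X-D/def2-SVP//B3LYP-D3(BJ)/def2-SVP in the gas phase. For the two sides I note a reaction energy in electronic energy between the separate, relaxed molecules of the two sides at ωB97X-D/def2-SVP//B3LYP-D3(BJ)/def2-SVP in the gas phase that comes to 20.5 kcal/mol. Set against B3LYP-D3(BJ)/def2-SVP, ωB97X-D/def2-SVP//B3LYP-D3(BJ)/def2-SVP raises the barrier, counted from the reactant at its lowest located minimum, by 6.3 kcal/mol, both in electronic energy in the gas phase.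

I finish with the last basis set on my list. The computed step has a 32.2 kcal/mol barrier in electronic energy above the reactant at its lowest located minimum at ωB97X-D/def2-TZVP//B3LYP-D3(BJ)/def2-SVP in the gas phase. Beside it I write a reaction energy in electronic energy between the separate, relaxed molecules of the two sides at ωB97X-D/def2-TZVP//B3LYP-D3(BJ)/def2-SVP in the gas phase that comes to 18.8 kcal/mol. Set against B3LYP-D3(BJ)/def2-SVP, ωB97X-D/def2-TZVP//B3LYP-D3(BJ)/def2-SVP raises the barrier, counted from the reactant at its lowest located minimum, by 4.3 kcal/mol, both in electronic energy in the gas phase.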